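`C/[CH:1]=[CH:3]/[NH:6][C:5](N)=O`

The bonds of this step change in a ring of four atoms at the saddle point, made up of C1, C3, N6 and C5. The step as drawn is `C/[CH:1]=[CH:3]/[NH:6][C:5](N)=O>>[H]/[N:6]=[CH:3]/[CH:1](C)[C:5](N)=O`. The steps of one class all share one pattern of changing bonds between the same elements; in this step a carbon-carbon bond forms, a carbon-nitrogen bond breaks, a carbon-nitrogen single bond becomes a double bond and a carbon-carbon double bond becomes a single bond; the members are steps that start from one molecule, taken from two public data sets and computed anew. Of a structure only the changing bonds, and which of them have an atom in common, decide on membership; 10 non-hydrogen atoms is the largest member's size.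

What is the starting molecule? It is a urea with a propenyl group on one of its two nitrogens, neutral and with no formal charge on any atom. The carbon-carbon double bond joins C1 and C3. C1 carries a methyl group and one hydrogen. C3 carries one hydrogen and is joined to N6. N6 carries one hydrogen and links C3 to the carbonyl carbon C5, whose other two substituents are the carbonyl oxygen and an amino group.

Which bonds change, and between which atoms? Four bonds change. C5-C1 forms and N6-C5 breaks. N6-C3 rises to a double bond, and C3-C1 drops to a single bond.

What is new in the product? The carbonyl carbon C5 now has C1 as its partner in place of N6, and the urea has become an amide. C1 bears four single bonds: to C5, to C3, to the methyl group and to its hydrogen. The new double bond joins C3 to N6, which makes an imine group, and N6 bears a hydrogen as its one other substituent.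

In this class one molecule passes through the saddle point; level, geometries and harmonic frequencies: B3LYP-D3(BJ)/def2-SVP; an ideal gas, 298.15 K, 1 atm; barriers count from the minimum at the reactant end of the path. To the electronic barrier are added the changes in zero-point energy and thermal enthalpy and the entropy term, which is minus the temperature times the change in entropy. In free energy the barrier of this step reads 65.6 kcal/mol, in electronic energy 68.6 kcal/mol: they differ by the correction, -3.0 kcal/mol. Among 194 steps of this class the correction runs from -3.4 kcal/mol to -0.6 kcal/mol in four cases of five, with -1.7 kcal/mol as its median; the step told here lies inside that range. An estimate for a further step of the class: its electronic barrier with 1.7 kcal/mol taken off, give or take 1.7 kcal/mol; at least four counted steps in five bear that out. What the median correction gives here, 66.9 kcal/mol, misses the computed 65.6 kcal/mol by 1.3 kcal/mol: inside the margin.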